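`FC(F)[CH2:6][OH:5].C1C[C:3](=[O:7])C1>>FC(F)[CH:6]=[O:5].C1C[CH:3]([OH:7])C1`

`C1CC1[CH2:6][OH:5].C1C[C:3](=[O:7])C1>>C1CC1[CH:6]=[O:5].C1C[CH:3]([OH:7])C1`

The pair shown is made of two reactions of a single class: from left to right as drawn, an uncatalysed transfer of two hydrogens from an alcohol to a carbonyl group each time.

Same in both members: the four-membered ring. On the left-hand side it is a ketone, with C3 as the carbonyl carbon and O7 as its oxygen; on the right-hand side it is an alcohol, with the former H6 on C3 and the former H5 on O7. The partner on the left-hand side of each member is a primary alcohol: C6 carries H6, another hydrogen and O5, and O5 carries H5. On the right-hand side that partner is an aldehyde. Two bonds are new on the right-hand side, H6-C3 and H5-O7; H6-C6 and O5-H5 are gone. C6-O5 rises to a double bond, and C3-O7 drops to a single bond. The one group changed is the group on C6: a difluoromethyl group in the difluoromethyl member, a cyclopropyl group in the cyclopropyl member. On both sides it stands directly on C6, an atom whose bonds change, and it is one bond away from O5's carbon in the alcohol and in the aldehyde alike. The two fluorines sit on the group's carbon; the three-membered ring is joined to C6 through one ring carbon. C3 and O7 belong to a separate molecule on each side.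

Structures are not part of the comparison: reactants and products are those optimised at B3LYP-D3(BJ)/def2-SVP for both levels; both reaction energies are defined alike: the difference between the separate, relaxed molecules of the two sides, with the left-hand side subtracted; the reaction energies compared are electronic ones, for the gas phase; lower means more negative or less positive, and a lower member is named only where the two differ by more than 1.0 kcal/mol.

The reaction energies at M06-2X/def2-TZVP are 12.8 kcal/mol (the difluoromethyl member) and 1.2 kcal/mol (the cyclopropyl member); the difference comes to 11.6 kcal/mol, and the lower value belongs to the cyclopropyl member.

The difluoromethyl member's reaction energy at ωB97M-V/def2-TZVP amounts to 12.7 kcal/mol, the cyclopropyl member's to 1.9 kcal/mol; the cyclopropyl member's reaction energy is the lower of the two, by 10.8 kcal/mol.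

The difference, the cyclopropyl member's reaction energy less the difluoromethyl member's, is what a formal exchange would cost or give: the cyclopropyl member's reaction forwards together with the difluoromethyl member's backwards.

Putting ωB97M-V/def2-TZVP in place of M06-2X/def2-TZVP shifts the difluoromethyl member's reaction energy by -0.1 kcal/mol and the cyclopropyl member's by +0.7 kcal/mol; that takes the difference from -11.6 kcal/mol to -10.8 kcal/mol: a change of 0.8 kcal/mol.

Within the class (249 counted pairs from 225 reactions), a pair's difference changes by a median of 0.2 kcal/mol, against 0.2 kcal/mol for a reaction energy alone, both as sizes; in eight pairs out of ten the change is 0.4 kcal/mol or less; for the 154 pairs that can be ranked at M06-2X/def2-TZVP, the ranking at ωB97M-V/def2-TZVP is the same in 150, reversed in none and too close to call in 4; that count includes this pair.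

For a pair of the class that was not counted, no correction is applied: the difference at M06-2X/def2-TZVP is taken over at ωB97M-V/def2-TZVP, and eight times out of ten that misses by 0.4 kcal/mol or less; of the 154 ranked pairs the ranking survives in 150; for a single reaction energy the median shift, 0.2 kcal/mol, is not above the 0.2 kcal/mol by which a difference changes; what is measured is the change of level, not the error of either level.

For this pair the rule is off by 0.8 kcal/mol, a miss outside the 0.4 kcal/mol that covers eight pairs in ten; the cyclopropyl member stays the lower member, at M06-2X/def2-TZVP and at ωB97M-V/def2-TZVP.

How often such an estimate holds was counted on some computed cases of the class; for further cases it may hold less often.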